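Going from left to right in `c1ccc(Oc2cn[c:2]([N:3]=[N+:8]=[N-:5])[n:1]c2)cc1>>c1ccc(Oc2cn[c:2]3[n:3][n:8][n:5][n:1]3c2)cc1`, the bonds to watch are N1-N5, C2-N3 and N8-N5. The step drawn here, read from left to right, is an azide-tetrazole ring closure.

As a bench chemist I start by reading the left-hand molecule. It has a six-membered ring with two ring nitrogens, and one of them is N1. C2 is the ring carbon between those two nitrogens. The azide group hangs on C2 through N3, and the chain runs on from N3 to N8 and ends at N5. As drawn, N8 carries the formal plus charge and N5 the formal minus charge. The molecule as a whole is neutral.

N1-N5 is the one new bond. It joins the end of the azide chain to the ring nitrogen beside C2. No bond breaks outright, and no atom enters or leaves. C2-N3 and N8-N5 are there on the left and there on the right, and each pair of atoms stays joined. The product is therefore an isomer of the starting material. The formal charges of the left-hand drawing are gone from the right-hand one.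

Now for what surrounds the reacting atoms. C2 has three neighbours: N1, N3 and the second ring nitrogen. That second ring nitrogen takes no part in the new bond and stays outside the new ring. N1 has two neighbours on the left, C2 and a ring carbon bearing a hydrogen. The next ring carbon round from that one, directly across the ring from C2, carries the phenoxy group, attached through its oxygen. That group is therefore separated from N1 by one ring carbon, and the phenyl ring at its end is untouched on both sides of the arrow.

The right-hand molecule has a new five-membered ring made of C2, N3, N8, N5 and N1. It shares C2 and N1 with the old six-membered ring, so the two rings are fused, and the phenoxy group remains where it was.

A bond's progress is the share made of its change in Wiberg bond order from end to end of the path; the energies, electronic, in the gas phase, at B3LYP-D3(BJ)/def2-SVP, count from the minimum at the reactant end of the path. 25.4 kcal/mol up to the saddle point, +6.5 kcal/mol from end to end of the path. The saddle point has N1-N5 at 1.93 Å (bond order 0.48). The 382 steps of its class, computed alike, have a median of 36% for how far the forming bond has come at the saddle point, and eight of ten lie between 23% and 39%; here it is 39%: this step lies at the upper edge of that span, within a point of its end. Cut in two at their median reaction energy, +0.9 kcal/mol, these steps part so: the half with the lower reaction energies has its saddle points at a median of 25%, the other half at 38%: in this class the bonds have come less far at the saddle points of the steps with the lower reaction energies; this step is of the half with the higher reaction energies. Three classes computed alike, in the order of their median reaction energies, each with that median and with the median of how far the bonds have come at its saddle points: a Curtius rearrangement, 165 steps: -47.7 kcal/mol, 35%; a propargyl Claisen-type [3,3]-sigmatropic rearrangement to an allene, 120 steps: -24.9 kcal/mol, 38%; this step's class, 382 steps: +0.9 kcal/mol, 36%. Eight of ten or more of the steps of this step's class keep within 13 points of its median; allow for as much on a next step of the class; less far the lower that next step's reaction energy. At the more reliable ωB97M-V/def2-TZVP the median reaction energy for this step's class would be about -5 kcal/mol in place of +0.9 kcal/mol, so over half of the steps counted for it are downhill, not uphill. At ωB97M-V/def2-TZVP the median reaction energy for the Curtius rearrangement would be about -56 kcal/mol in place of -47.7 kcal/mol.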